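What can be read off the drawings before any energy is asked for? In the diene `Cl/[CH:3]=[CH:2]\[CH:1]=[CH2:9]` a chlorine sits on C3, one end of the four-carbon chain, and the other end, C9, is a plain methylene. In `COC(=O)[CH:5]=[CH2:4]` the methyl ester group sits on C5, and C4 is again a methylene end. The product `COC(=O)[C@H:5]1[C@@H:3](Cl)[CH:2]=[CH:1][CH2:9][CH2:4]1` is a cyclohexene with chlorine and ester on neighbouring ring carbons. Two bonds form, C9-C4 and C3-C5. C1-C2 rises to a double bond, and each of C9-C1, C2-C3 and C4-C5 drops to a single bond. The reacting atoms form a ring of six atoms at the saddle point, on the exo path, with the diene s-cis.

How high should the climb be? The forecaster reasoned that the ester group would ease the addition compared with a plain alkene. It thought that the chlorine would help only weakly, and that its place at the chain's end would hamper the closing of C3-C5. The forecaster expected a strongly energy-releasing step, since two pi bonds would be traded for two sigma bonds, and it expected the neighbouring chlorine and ester to take a little of that back.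

A barrier needs its convention stated: barriers are counted from the separated molecules; unless something else is named they are given in electronic energy, in the gas phase, at ωB97M-V/def2-TZVP//B3LYP-D3(BJ)/def2-SVP. For this saddle point the calculation finds a 24.5 kcal/mol barrier in electronic energy above the separated molecules at ωB97M-V/def2-TZVP//B3LYP-D3(BJ)/def2-SVP in the gas phase. On the height of the climb, the blind forecast of 19.0 kcal/mol for the barrier in electronic energy above the separated molecules at ωB97M-V/def2-TZVP//B3LYP-D3(BJ)/def2-SVP in the gas phase was 5.5 kcal/mol too low. The blind forecast of -35.0 kcal/mol for the reaction energy in electronic energy between the separate, relaxed molecules of the two sides at ωB97M-V/def2-TZVP//B3LYP-D3(BJ)/def2-SVP in the gas phase was 12.6 kcal/mol too high.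

Which zero was that? Starting the count at the other zero, the same saddle point has a 25.5 kcal/mol barrier in electronic energy above the complex of the two partners at ωB97M-V/def2-TZVP//B3LYP-D3(BJ)/def2-SVP in the gas phase. What does the method of the geometries say on the distance between the two zeros? There, counted from the complex of the two partners the barrier in electronic energy at B3LYP-D3(BJ)/def2-SVP in the gas phase is 3.3 kcal/mol higher than counted from the separated molecules. One caution: in a basis of this size each partner borrows the other's basis functions once the two are close, which lowers the complex and the transition state by a few kcal/mol against the separated molecules (basis-set superposition).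

What remains to be known is what other methods make of the same geometries: keeping the structures of the saddle point and of the minima on both sides as B3LYP-D3(BJ)/def2-SVP gave them, the barrier in electronic energy above the separated molecules in the gas phase is 16.7 kcal/mol at B3LYP-D3(BJ)/def2-SVP, 28.2 kcal/mol at B3LYP/6-31G(d), 21.3 kcal/mol at B3LYP-D3(BJ)/def2-TZVP, 26.2 kcal/mol at ωB97X-D/def2-TZVP and 24.5 kcal/mol at ωB97M-V/def2-TZVP.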